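The groups at the reacting atoms can be read straight off the drawing: `COCC1(COC)C[C:8](=[O+:5][O-:6])C1>>COCC1(COC)C[C:8]2(C1)[O:5][O:6]2`. The left side is the single molecule `COCC1(COC)C[C:8](=[O+:5][O-:6])C1`, and the right side is the single molecule `COCC1(COC)C[C:8]2(C1)[O:5][O:6]2`. The step drawn here, read from left to right, is a closure of a carbonyl oxide to a dioxirane. The carbon skeleton on the left is a four-membered ring. One ring carbon carries two methoxymethyl groups, each a methylene group capped by a methoxy oxygen. The carbon across the ring from that one is C8, and it is the reacting carbon, flanked by two ring methylene groups. Outside the ring, C8 carries O5 through a double bond, and O5 carries O6 through a single bond, which makes a chain of three reacting atoms. O5 bears a formal positive charge and O6 a formal negative charge. On the right, C8-O6 is a new bond. C8-O5 drops to a single bond. The new bond closes a three-membered ring made of one carbon and two oxygens. This small ring shares one carbon atom with the four-membered ring. Both formal charges are gone from the product as drawn, and the drawing shows no bond between two atoms lost outright. Throughout this class one molecule becomes another; the geometries, the harmonic frequencies and the energies all come from one level, B3LYP-D3(BJ)/def2-SVP in the gas phase; both reaction energies are taken between the reactant and the product, each at its lowest located minimum, the reactant side's energy being taken off the product side's; each species counts as an ideal gas at 1 atm, 298.15 K; what is called the entropy term is minus the temperature times the change of entropy: plus where entropy is lost, minus where it is gained. The electronic reaction energy of this step, -21.5 kcal/mol, becomes -20.3 kcal/mol in free energy: the correction amounts to +1.2 kcal/mol. As many molecules come out as went in, so free motion is neither won nor lost to speak of: the entropy term alone comes to +0.8 kcal/mol; zero-point energy and thermal enthalpy account for the other +0.4 kcal/mol of the correction. Leaving the class aside and counting all 17,607 computed steps in which one molecule becomes another, none larger than 26 non-hydrogen atoms, the corrections have their median at +0.1 kcal/mol; -1.6 kcal/mol to +3.1 kcal/mol holds four in five; for a step whose class is not counted, that gives the rule by the count of molecules: the electronic reaction energy as it stands, margin 3.0 kcal/mol. In this one class 32 steps are counted: median correction +1.1 kcal/mol, four fifths of them between +0.3 kcal/mol and +1.6 kcal/mol; the step told here stands inside that range. Knowing the class sharpens the estimate: add 1.1 kcal/mol to the electronic reaction energy of a further step to reach the one in free energy, margin 0.8 kcal/mol, and at least four in five of the counted corrections lie that near the median; both margins are on the correction between the two kinds of energy, neither on the level's own error; 0.8 kcal/mol on a median correction of 1.1 kcal/mol: more than half: what the class adds for a further step is the direction of the correction more than a number. Worked on this step, the rule by the count of molecules keeps -21.5 kcal/mol; the calculation has -20.3 kcal/mol; the two lie 1.2 kcal/mol apart, inside the count's margin of 3.0 kcal/mol. With the class known, -21.5 kcal/mol plus 1.1 kcal/mol comes to -20.4 kcal/mol, which leaves 0.1 kcal/mol to the computed -20.3 kcal/mol, inside the class's margin of 0.8 kcal/mol; the nearer estimate is the class's.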